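Which groups sit on or next to the reacting atoms in `CC(C)(CC#N)[C:3]#[CH:9].C1CO[BH:5]O1>>CC(C)(CC#N)[C:3](=[CH2:9])[B:5]1OCCO1`? C3 and C9 are the two carbons of the triple bond. C9 is the end of the chain and bears one hydrogen. C3 bears a carbon that carries two methyl groups and a methylene with the cyano group on it. B5 stands in a five-membered ring with two oxygens and two carbons, and it bears H5 beside its two ring oxygens.

As drawn, from left to right, this step is a hydroboration of an alkyne by a free monomeric borane, boron and hydrogen adding to one side over four centres.

Which atom of the triple bond takes which partner? Boron goes to the inner carbon: C3-B5 forms. Hydrogen goes to the terminal carbon: C9-H5 forms. B5-H5 breaks in the same step. Two bonds form and one breaks, and both new bonds end on the carbons of the former triple bond.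

What is new in the product? C3-C9 is drawn there as a double bond. C3 now bears B5, and C9 is a methylene end with two hydrogens, one of them the former H5. B5 now bears C3 and its two ring oxygens.

In this class two molecules meet at the saddle point; level, geometries and harmonic frequencies: B3LYP-D3(BJ)/def2-SVP; ideal gases, 298.15 K, 1 atm each; barriers count from the separated molecules. Three terms lead from the electronic barrier to the free energy of activation: zero-point energy, thermal enthalpy, and minus the temperature times the entropy, each as a change. In free energy the barrier of this step reads 42.7 kcal/mol, in electronic energy 30.1 kcal/mol: they differ by the correction, +12.6 kcal/mol. +13.0 kcal/mol is the entropy term by itself: where two molecules moved and turned freely, one unit does so at the saddle point, and the rest has become vibration. With 126 of the class's steps counted the median correction is +12.8 kcal/mol; four in five range from +11.2 kcal/mol to +14.2 kcal/mol; the step told here lies inside that range. An estimate for a further step of the class: its electronic barrier and 12.8 kcal/mol on top, give or take 1.6 kcal/mol; at least four counted steps in five bear that out. For this step the sum is 42.9 kcal/mol, the computed barrier 42.7 kcal/mol: a gap of 0.2 kcal/mol, inside the margin.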